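Notes to self on one swapped group. As drawn, the dipoles are `[CH:2]#[N+:5][O-:8]` in the hydrogen member and `[O-:8][N+:5]#[C:2]Br` in the bromo member, and both meet the same alkene partner, `[CH2:1]=[CH:6]C(=O)c1ccco1`. C2 is the dipole carbon: it carries the hydrogen or the bromine, and that is the whole change. The group sits directly on a reacting atom. On the alkene side, C1 is the bare methylene end and C6 carries the carbonyl with the furan ring behind it. Reading the labels: C2-C1 forms, O8-C6 forms, C2-N5 drops from a triple to a double bond, and C1-C6 drops to a single bond. C2, N5, O8, C6 and C1 end up in the five-membered ring of the product, with the bromine of the bromo member still on C2. At the transition state the carbonyl group on C6 is s-cis to the C1-C6 double bond in both members, with the reacting atoms in a ring of five atoms.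

The forecaster reasoned that the hydrogen dipole, as the most compact one possible, would bend toward the transition state with the least resistance. The forecaster expected the lone pairs of bromine and its inductive pull to cancel in part. That would leave mostly a distortion penalty at C2. It reasoned that a heavy polarizable group on the attacking carbon would make the in-plane bending of the dipole costlier. It expected a further repulsion between the bromine and the alkene terminus. The forecaster concluded that the hydrogen member would have the lower barrier and that the bromo member would lie above it by a small margin.

Barriers are counted from the separated molecules; unless something else is named they are given in electronic energy, in the gas phase, at ωB97M-V/def2-TZVP//B3LYP-D3(BJ)/def2-SVP. The blind forecast that the hydrogen member would have the lower barrier does not hold: the barrier in electronic energy above the separated molecules at ωB97M-V/def2-TZVP//B3LYP-D3(BJ)/def2-SVP in the gas phase for the hydrogen member, 10.5 kcal/mol, is higher than that for the bromo member, 6.7 kcal/mol. On the size of the gap, the blind forecast of 1.5 kcal/mol for the gap by which the hydrogen member would lie below the other, both barriers taken in electronic energy above the separated molecules at ωB97M-V/def2-TZVP//B3LYP-D3(BJ)/def2-SVP in the gas phase, came out 5.3 kcal/mol too large. For the swap on C2, the barrier in electronic energy above the separated molecules at ωB97M-V/def2-TZVP//B3LYP-D3(BJ)/def2-SVP in the gas phase of the bromo member lies 3.8 kcal/mol below that of the hydrogen member.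

Now the transition states, one bond at a time. The group stands on C2. The bond to ask about next is C2-C1. Bond orders are Wiberg bond orders in the IAO basis, at B3LYP-D3(BJ)/def2-SVP. In the optimised structures, C2-C1 at the transition state of the hydrogen member, 2.15 Å, is shorter than that bond at the transition state of the bromo member, 2.23 Å. For its bond order, C2-C1 has covered 32% of the way to its product bond order at the transition state of the hydrogen member, and C2-C1 has covered 27% of the way to its product bond order at the transition state of the bromo member.

Next comes O8-C6, the carbon-oxygen bond that closes the ring on C6. The two members are about the same in the O8-C6 distance and the share of its change in bond order that O8-C6 has made, all at the transition state. As for the position on the path, the transition state is early in both members.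

Then the far end of the step. At the product end, the reaction energy in electronic energy between the separate, relaxed molecules of the two sides at ωB97M-V/def2-TZVP//B3LYP-D3(BJ)/def2-SVP in the gas phase for the hydrogen member, -47.3 kcal/mol, is higher than that for the bromo member, -55.9 kcal/mol. Another check on the barriers: the barrier in electronic energy above the separated molecules at B3LYP-D3(BJ)/def2-SVP in the gas phase for the bromo member, 1.9 kcal/mol, is lower than that for the hydrogen member, 5.7 kcal/mol.

And the C2-C1 distance at the transition state: does it go along with the barrier here?

In this pair the lower barrier in electronic energy above the separated molecules at ωB97M-V/def2-TZVP//B3LYP-D3(BJ)/def2-SVP in the gas phase goes with the longer C2-C1 distance at the transition state.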